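Take the drawing as it stands: `[CH2:4]=[C:9](c1ccccc1)[C@]12CN(C)C[C@@H]2CC(=C1c1ccccc1)CCCCCC.C1CC[CH:3]CC1>>[CH2:4]([CH:3]1CCCCC1)[C:9](c1ccccc1)[C@@]12CN(C)C[C@@H]1CC(=C2c1ccccc1)CCCCCC`. C9 carries a phenyl ring and is bonded to a ring carbon that bears no hydrogen. C4 is a methylene end, with two hydrogens. C3 is the radical carbon of the cyclohexyl radical, with one hydrogen and two ring neighbours. The quaternary carbon next to the alkene is shared by two five-membered rings: one holds a methylated nitrogen, the other a double bond carrying a phenyl ring and a hexyl chain.

The step is an addition of a carbon radical to the unsubstituted end of a vinyl arene.

What has to change? C4-C3 forms. C4-C9 becomes single, and in the product the unpaired electron stands on C9, beside its phenyl ring. That much is bookkeeping. How close are C3 and C4 at the transition state? How much has the double bond stretched there? These are questions for the calculation.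

In the reactant, the double bond shows C4-C9 at 1.33 Å at the path's start. The transition state has C4-C3 of length 2.28 Å at the saddle and a C4-C9 distance of 1.36 Å at the transition state. The product has a C4-C3 separation of 1.55 Å at the end of the path and a C4-C9 distance of 1.50 Å in the path's last minimum.

Geometry alone leaves the energy open. For the energies, gas-phase free energy (298 K and 1 atm, low modes treated after Grimme) is meant, counted from the separate molecules. A neural network potential named OrbMol v2 produced energies and geometries. How high is the climb to this transition state? The calculation shows a barrier of 18.6 kcal/mol. And where does the step finish? For the product side, the computed figure is a -16.0 kcal/mol reaction energy, between the isolated, relaxed molecules of both sides. A single starting conformer stands behind the barrier. The potential approximates ωB97M-V/def2-TZVPD. The energy of the separated reactants was raised by four tenths of a kcal/mol, to agree with DFT on related steps.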